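`C[C@@:1]1([CH:6]=O)[CH:5]=[CH:2][CH:4]=[C:9]1Cl>>C[C:1]1=[C:9](Cl)[CH:4]=[CH:2][C@H:5]1[CH:6]=O`

`C[C@:1]1([CH:6]=O)[CH:5]=[CH:2][CH:4]=[C:9]1c1cccnc1>>C[C:1]1=[C:9](c2cccnc2)[CH:4]=[CH:2][C@@H:5]1[CH:6]=O`

Read from left to right, both reactions drawn here are of one class: each is a [1,5]-sigmatropic shift of an acyl group around a cyclopentadiene ring.

In both the chloro member and the 3-pyridyl member, the reactant has a five-membered carbon ring, read around as C1, C5, C2, C4 and C9. C1 is the one saturated ring atom and bears a methyl group and a formyl group, whose carbon is C6. The ring holds a double bond between C5 and C2 and another between C4 and C9, and C5, C2 and C4 each carry one hydrogen. In both members the bond C6-C5 forms and the bond C6-C1 breaks, so the formyl group passes from C1 to its ring neighbour C5. Within the ring, C1-C9 and C2-C4 each rise to a double bond, while C5-C2 and C4-C9 each drop to a single bond. The methyl group stays on C1. The one group that differs stands on C9: a chlorine atom in the chloro member, a 3-pyridyl ring in the 3-pyridyl member. C9 is an end of neither C6-C5 nor C6-C1; it is the ring neighbour of C1, the atom that gives up its bond to C6, so the group sits next to a reacting atom. Each product is an isomer of its reactant, again a cyclopentadiene, with C5 as the saturated ring atom carrying a hydrogen and the formyl group.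

Both kinds of energy are computed on one set of geometries, optimised at B3LYP-D3(BJ)/def2-SVP, with the harmonic frequencies from there; a barrier means, for both members, the height above the reactant at its lowest located minimum; no lower barrier is named where the two lie within 1.0 kcal/mol; the level B3LYP-D3(BJ)/def2-SVP and the gas phase apply to every barrier here; the free energies are for 298.15 K, each molecule taken as an ideal gas at 1 atm.

The barriers in electronic energy are 14.0 kcal/mol for the chloro member and 15.4 kcal/mol for the 3-pyridyl member, a gap of 1.4 kcal/mol with the chloro member as the lower.

For the chloro member the barrier in free energy is 13.7 kcal/mol, for the 3-pyridyl member it is 14.8 kcal/mol; the gap is 1.1 kcal/mol, and the lower barrier is the chloro member's.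

The barriers move by -0.3 kcal/mol for the chloro member and by -0.6 kcal/mol for the 3-pyridyl member between electronic energy and free energy; the gap, the 3-pyridyl member's barrier less the chloro member's, goes from +1.4 kcal/mol to +1.1 kcal/mol: a move of 0.3 kcal/mol.

Over 155 counted pairs, made of 129 reactions of this class, the median size of a barrier's move is 0.6 kcal/mol, that of a gap's move 0.5 kcal/mol; 1.0 kcal/mol or less is the move of eight gaps in ten; of the 65 pairs whose gap is called in electronic energy, the order in free energy is the same in 55, the reverse in none and too close to call in 10; this pair is one of those counted.

For a further pair of this class, the estimate of the gap in free energy is the gap in electronic energy, to within 1.0 kcal/mol in eight cases of ten; the barriers themselves move somewhat further: 0.6 kcal/mol in the median against 0.5 kcal/mol, less than twice as far; these numbers leave aside how near the harmonic treatment comes to the truth.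

Worked on this pair: a move of 0.3 kcal/mol, within the allowance of 1.0 kcal/mol; the pair's order holds: the chloro member has the lower barrier in electronic energy and in free energy.

How often such an estimate holds was counted on some computed cases of the class; for further cases it may hold less often.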